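The question: how high is the barrier of the step `CC(=O)[C:5]1=[CH:2]CCC[C@@H:4]1[N:7]=[N+:1]=[N-:3]>>CC(=O)[C:5]1=[CH:4]CCC[C@H:2]1[N:3]=[N+:1]=[N-:7]`, and what does that number depend on?

N3-C2 has to form and N7-C4 has to break. In the reactant the azide group hangs on C4 through N7, with N1 in its middle and N3 at its open end. C4 is joined to C5, and C5 is doubly bonded to C2. An acetyl group stands on C5 on both sides of the arrow. In the same step, C4-C5 rises to a double bond and C5-C2 drops to a single bond, so the double bond of the ring ends up on the other side of C5.

As drawn, from left to right, this step is a [3,3]-sigmatropic shift of an allylic azide (Winstein rearrangement).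

The two sides of this step are mirror images of one molecule, which a drawing without stereo marks does not show: the step is degenerate.

How high does the saddle point stand above the reactant? From which minimum does the count start? How far does the number move with the level of theory and with the medium?

Energies are given in electronic energy at ωB97M-V/def2-TZVP//B3LYP-D3(BJ)/def2-SVP in the gas phase, unless something else is named, and a barrier is counted from the reactant at its lowest located minimum. For the saddle point of this step, the calculation gives a 26.9 kcal/mol barrier in electronic energy above the reactant at its lowest located minimum at ωB97M-V/def2-TZVP//B3LYP-D3(BJ)/def2-SVP in the gas phase. A second starting point lies at the end of the path itself, and the saddle point then carries a 25.8 kcal/mol barrier in electronic energy above the minimum at the reactant end of the path at ωB97M-V/def2-TZVP//B3LYP-D3(BJ)/def2-SVP in the gas phase.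

What do other levels make of the same structures? Keeping the structures of the saddle point and of the minima on both sides as B3LYP-D3(BJ)/def2-SVP gave them, the barrier in electronic energy above the reactant at its lowest located minimum in the gas phase is 24.8 kcal/mol at B3LYP-D3(BJ)/def2-SVP, 27.6 kcal/mol at M06-2X/6-31G(d), 30.9 kcal/mol at ωB97X-D/def2-SVP, 28.7 kcal/mol at ωB97X-D/def2-TZVP and 26.9 kcal/mol at ωB97M-V/def2-TZVP. How far does each of them stand from the level that supplied the geometries? To begin with, set against B3LYP-D3(BJ)/def2-SVP, M06-2X/6-31G(d)//B3LYP-D3(BJ)/def2-SVP raises the barrier, counted from the reactant at its lowest located minimum, by 2.8 kcal/mol, both in electronic energy in the gas phase. Next, set against B3LYP-D3(BJ)/def2-SVP, ωB97X-D/def2-SVP//B3LYP-D3(BJ)/def2-SVP raises the barrier, counted from the reactant at its lowest located minimum, by 6.1 kcal/mol, both in electronic energy in the gas phase. Then, with the basis set changed, set against B3LYP-D3(BJ)/def2-SVP, ωB97X-D/def2-TZVP//B3LYP-D3(BJ)/def2-SVP raises the barrier, counted from the reactant at its lowest located minimum, by 3.9 kcal/mol, both in electronic energy in the gas phase.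

What does a surrounding continuum do to the count? For the first solvent, going from the gas phase to a conductor-like polarizable continuum model of acetonitrile at B3LYP-D3(BJ)/def2-SVP, in electronic energy, lowers the barrier, counted from the reactant at its lowest located minimum, by 1.6 kcal/mol. The second model of that solvent adds a further entry: going from the gas phase to the SMD (solvation model based on density) continuum model of acetonitrile at B3LYP-D3(BJ)/def2-SVP, in electronic energy, lowers the barrier, counted from the reactant at its lowest located minimum, by 2.2 kcal/mol. Turning to the other solvent, going from the gas phase to a conductor-like polarizable continuum model of toluene at B3LYP-D3(BJ)/def2-SVP, in electronic energy, moves the barrier, counted from the reactant at its lowest located minimum, by 0.9 kcal/mol, which counts as about the same. Its second model completes the account: going from the gas phase to the SMD (solvation model based on density) continuum model of toluene at B3LYP-D3(BJ)/def2-SVP, in electronic energy, lowers the barrier, counted from the reactant at its lowest located minimum, by 1.1 kcal/mol.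

Where does the step lead?

The step has a reaction energy of -1.0 kcal/mol in electronic energy between the minima at the two ends of the path at B3LYP-D3(BJ)/def2-SVP in the gas phase.

The path shows a reaction energy of -1.2 kcal/mol in electronic energy between the minima at the two ends of the path at ωB97M-V/def2-TZVP//B3LYP-D3(BJ)/def2-SVP in the gas phase.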